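The methoxy member: `F/[CH:4]=[CH:7]/[CH:5]=[CH2:3].CO/[CH:1]=[CH:8]/C=O>>CO[C@H:1]1[C@H:4](F)[CH:7]=[CH:5][CH2:3][C@@H:8]1C=O`

The ethyl member: `F/[CH:4]=[CH:7]/[CH:5]=[CH2:3].CC/[CH:1]=[CH:8]/C=O>>CC[C@@H:1]1[C@@H:4](F)[CH:7]=[CH:5][CH2:3][C@H:8]1C=O`

As drawn, from left to right, either reaction is a Diels-Alder reaction.

The two reactions differ in one group, on C1: the methoxy member has a methoxy group there, bonded through its oxygen, and the ethyl member has an ethyl group, bonded through carbon. The diene is the same molecule in both, a butadiene chain running C4, C7, C5, C3, with fluorine on the terminal carbon C4 and a methylene end at C3. The dienophile in each member is an unsaturated aldehyde, with a formyl group on C8 at one end of the double bond C8-C1. Two bonds form, C3-C8 and C4-C1. The double bonds C3-C5, C7-C4 and C8-C1 each drop to a single bond, and C5-C7 rises to a double bond. No atom leaves either molecule. The changed group stands on an atom that gains a bond, the new bond C4-C1. Each product is a cyclohexene, its six-membered ring built from C1, C4, C7, C5, C3 and C8. In that ring, C1 stands between the fluorine-bearing C4 and the formyl-bearing C8.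

Electronic energy and the gas phase apply to every barrier here; one set of geometries, from B3LYP-D3(BJ)/def2-SVP, serves both levels; gaps of 1.0 kcal/mol or less are left uncalled; a barrier means, for both members, the height above the separated molecules. For the methoxy member the barrier at M06-2X/def2-TZVP is 22.4 kcal/mol, for the ethyl member it is 18.1 kcal/mol; the gap is 4.3 kcal/mol, and the lower barrier is the ethyl member's. The methoxy member's barrier stands at 23.1 kcal/mol and the ethyl member's at 18.9 kcal/mol at ωB97M-V/def2-TZVP: the two lie 4.2 kcal/mol apart, and the ethyl member has the lower barrier. The methoxy member's barrier moves by +0.7 kcal/mol from M06-2X/def2-TZVP to ωB97M-V/def2-TZVP, the ethyl member's by +0.8 kcal/mol; taken as the ethyl member's barrier less the methoxy member's, the gap is -4.3 kcal/mol at M06-2X/def2-TZVP and -4.2 kcal/mol at ωB97M-V/def2-TZVP, a move of 0.1 kcal/mol. Among 3,577 counted pairs that 3,821 reactions of the class form, 0.8 kcal/mol is the median size of a barrier's move and 0.2 kcal/mol that of a gap's; eight of ten gaps move by 0.3 kcal/mol or less; among the 1,957 pairs with a called gap at M06-2X/def2-TZVP the order is the same at ωB97M-V/def2-TZVP for 1,832, the other way round for none and too close to call for 125; this pair is among those counted. For a further pair of this class, what the gap is at M06-2X/def2-TZVP serves as the estimate at ωB97M-V/def2-TZVP, and eight of ten stay within 0.3 kcal/mol of that; the barriers themselves move at least twice as far: 0.8 kcal/mol in the median against 0.2 kcal/mol; none of these numbers says how accurate either level is. This pair's own move of the gap, 0.1 kcal/mol, lies within the 0.3 kcal/mol that covers eight cases of ten; the order of the two holds, with the ethyl member the lower at M06-2X/def2-TZVP as at ωB97M-V/def2-TZVP.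

How often such an estimate holds was counted on some computed cases of the class; for further cases it may hold less often.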